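The bonds to be made and broken stand in the drawing `c1cc[c:9]([O:1][C:8](c2ccncc2)=[S:2])cc1>>c1cc[c:9]([S:2][C:8](c2ccncc2)=[O:1])cc1`: C9-S2 forms and C9-O1 breaks. C9 is the ring carbon of the phenyl group, and C8 carries the pyridine ring on both sides of the arrow. O1-C8 rises to a double bond and C8-S2 drops to a single bond. The step drawn here, read from left to right, is a 1,3 shift of an aryl group from oxygen to sulfur in O-aryl thiono compounds.

Nothing in the drawing gives a height for this passage of the phenyl group from O1 to S2, and a careful reader asks what has to be known. The saddle point and the minima on both sides were optimised at B3LYP-D3(BJ)/def2-SVP, and every other level here is a single point on those structures. What has to be known of any figure for this saddle point is the level that produced it. Three questions are open. How high is the barrier at the level of the geometry? How far does its value shift at each of the other levels? What is the energy between reactant and product at each level?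

The terms of every figure come in here: unless the sentence names something else, read every energy as electronic energy at B3LYP-D3(BJ)/def2-SVP in the gas phase and every barrier as measured from the reactant at its lowest located minimum.

Start with the shifts, each counted from the level of the geometry. The first single point to test is B3LYP/6-31G(d). With B3LYP-D3(BJ)/def2-SVP as the reference, B3LYP/6-31G(d)//B3LYP-D3(BJ)/def2-SVP moves the barrier, counted from the reactant at its lowest located minimum, by no more than 0.7 kcal/mol, in electronic energy in the gas phase: the two values count as about the same. Next in line is B3LYP-D3(BJ)/def2-TZVP, which keeps the method of the geometry and changes the basis set. With B3LYP-D3(BJ)/def2-SVP as the reference, B3LYP-D3(BJ)/def2-TZVP//B3LYP-D3(BJ)/def2-SVP gives a barrier, counted from the reactant at its lowest located minimum, that is 2.5 kcal/mol lower, in electronic energy in the gas phase. Then comes PBE0-D3(BJ)/def2-SVP, another method on the basis set of the geometry. With B3LYP-D3(BJ)/def2-SVP as the reference, PBE0-D3(BJ)/def2-SVP//B3LYP-D3(BJ)/def2-SVP gives a barrier, counted from the reactant at its lowest located minimum, that is 1.1 kcal/mol higher, in electronic energy in the gas phase. The last test takes another method and another basis set. With B3LYP-D3(BJ)/def2-SVP as the reference, ωB97X-D/6-311+G(d,p)//B3LYP-D3(BJ)/def2-SVP gives a barrier, counted from the reactant at its lowest located minimum, that is 1.8 kcal/mol higher, in electronic energy in the gas phase.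

Shifts leave the height itself open. What stands at each level, then? At the level of the geometry the calculation finds a barrier that comes to 42.6 kcal/mol above the reactant at its lowest located minimum, in electronic energy at B3LYP-D3(BJ)/def2-SVP in the gas phase. Taking the levels in the order of the shifts, the first single point yields a barrier that comes to 41.9 kcal/mol above the reactant at its lowest located minimum, in electronic energy at B3LYP/6-31G(d)//B3LYP-D3(BJ)/def2-SVP in the gas phase. The second stands at a barrier that comes to 40.1 kcal/mol above the reactant at its lowest located minimum, in electronic energy at B3LYP-D3(BJ)/def2-TZVP//B3LYP-D3(BJ)/def2-SVP in the gas phase. The third yields a barrier that comes to 43.7 kcal/mol above the reactant at its lowest located minimum, in electronic energy at PBE0-D3(BJ)/def2-SVP//B3LYP-D3(BJ)/def2-SVP in the gas phase. The fourth yields a barrier that comes to 44.4 kcal/mol above the reactant at its lowest located minimum, in electronic energy at ωB97X-D/6-311+G(d,p)//B3LYP-D3(BJ)/def2-SVP in the gas phase.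

The other end of the path remains to be asked about: where does the product lie against the reactant? The level of the geometry returns a reaction energy of -9.0 kcal/mol between the reactant and the product, each at its lowest located minimum, in electronic energy at B3LYP-D3(BJ)/def2-SVP in the gas phase. In the same order of levels, the first single point yields a reaction energy of -8.6 kcal/mol between the reactant and the product, each at its lowest located minimum, in electronic energy at B3LYP/6-31G(d)//B3LYP-D3(BJ)/def2-SVP in the gas phase. The second yields a reaction energy of -11.7 kcal/mol between the reactant and the product, each at its lowest located minimum, in electronic energy at B3LYP-D3(BJ)/def2-TZVP//B3LYP-D3(BJ)/def2-SVP in the gas phase. The third yields a reaction energy of -9.2 kcal/mol between the reactant and the product, each at its lowest located minimum, in electronic energy at PBE0-D3(BJ)/def2-SVP//B3LYP-D3(BJ)/def2-SVP in the gas phase. The fourth yields a reaction energy of -10.7 kcal/mol between the reactant and the product, each at its lowest located minimum, in electronic energy at ωB97X-D/6-311+G(d,p)//B3LYP-D3(BJ)/def2-SVP in the gas phase.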